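The task is to follow the step below along its path from the reactant end to the product end, and to say where its transition state lies and how high its barrier is. The reaction is `N#CC[C:4](CC#N)=[O+:8][O-:7].C1COC(C[OH:1])O1>>N#CC[C:4](CC#N)([O:8][OH:7])[O:1]CC1OCCO1`.

The step drawn here, read from left to right, is an addition of the O-H bond of a single water or alcohol molecule across a carbonyl oxide, computed in the gas phase.

At the reactant end of the path the two partners stand as drawn. In `N#CC[C:4](CC#N)=[O+:8][O-:7]`, C4 carries two identical arms, each a methylene group joined to a cyano group. C4 is also bound to O8, which bears a formal positive charge, and O8 is bound to the terminal O7, which bears a formal negative charge. C4 and O8 are drawn with a double bond, O8 and O7 with a single one. In `[OH:1]CC1OCCO1`, a ring of five atoms holds two oxygen atoms and two methylene groups. The ring carbon between the two oxygen atoms carries a side chain of one methylene group that ends in O1, and H1 is bound to O1.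

The drawing fixes what has to change. On the right, O1 is bound to C4, so C4-O1 forms. The former H1 is bound to O7 there, so O7-H1 forms and O1-H1 breaks. C4-O8 drops to a single bond, and C4 then has four single bonds: two to the arms, one to O8 and one to O1. The ring and both cyano groups stand alike on both sides of the arrow.

Unless something else is named, barriers are counted from the complex of the two partners and given in electronic energy, in the gas phase, at B3LYP-D3(BJ)/def2-SVP. The bond orders are of Wiberg's kind, in the IAO basis and the charges are IAO charges. The atoms to watch along the path are C4, O1, O7 and H1. 3% of the way along the stretch of the path in which the bonds change, the electronic energy at B3LYP-D3(BJ)/def2-SVP in the gas phase lies 7.0 kcal/mol above the complex of the two partners; C4-O1 measures 2.32 Å (bond order 0.12), O7-H1 measures 1.71 Å (0.14), O1-H1 measures 1.00 Å (0.73).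

Where does the transition state lie? 32% of the stretch of the path in which the bonds change lies before the transition state. In the calculation the climb to that saddle point comes to a 9.2 kcal/mol barrier at B3LYP-D3(BJ)/def2-SVP in the gas phase, in electronic energy, above the complex of the two partners. Beside it stands a 7.8 kcal/mol barrier at ωB97M-V/def2-TZVP//B3LYP-D3(BJ)/def2-SVP in the gas phase, in electronic energy, above the complex of the two partners.

How far have the forming and breaking bonds come at the transition state? At the transition state the three forming and breaking bonds stand, on average, at 26% of their change in bond order; under 40% counts as early and over 60% as late, so it is early; the per cent of the stretch measures something else, the place on the way.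

Do O7-H1 and O1-H1 change together or one after the other? Along the path O7-H1 and O1-H1 change together. O7-H1 reaches half of its change at 41% of the stretch of the path in which the bonds change, and O1-H1 reaches half of its change at 41% of that stretch.

Where does C4-O1 stand on the same measure? C4-O1 reaches half of its change at 43% of that stretch. Along the path the bonds change in one stage.

Now the other side of the saddle point. C4, O7 and O1 are the atoms to look at there. 97% of the way along the stretch of the path in which the bonds change, the electronic energy at B3LYP-D3(BJ)/def2-SVP in the gas phase lies 25.2 kcal/mol below the complex of the two partners; C4-O1 measures 1.44 Å (bond order 0.93), O7-H1 measures 0.98 Å (0.81), O1-H1 measures 1.88 Å (0.06).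

The point at 97% of that stretch is not the path's end: its energy stands 6.2 kcal/mol above the minimum at the product end of the path. The calculation gives a reaction energy of -31.4 kcal/mol at B3LYP-D3(BJ)/def2-SVP in the gas phase, in electronic energy, between the minima at the two ends of the path.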